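In the step drawn here, what is each molecule, which bonds are new and which are gone, and what sits at the reacting atoms?

On the left stands `COC(OC)c1ccc[c:8]([N+:9]#[C-:4])c1`: ring carbon C8 of a six-membered aromatic ring bears the isocyanide group through N9, which carries a formal positive charge and is triple-bonded to the terminal atom C4, which carries a formal negative charge. On the right stands `COC(OC)c1ccc[c:8]([C:4]#[N:9])c1`: C8 bears the cyano group through C4, with N9 as the terminal atom and both atoms free of formal charge.

As drawn, from left to right, this step is a rearrangement of an isocyanide to a nitrile.

The reactant is an aryl isocyanide, and the product is the aryl nitrile of the same molecular formula. Each molecule also has a dimethoxymethyl group on the ring, a carbon bearing two methoxy groups and one hydrogen, and one ring carbon lies between its point of attachment and C8. On the product side, C8-C4 forms and C8-N9 breaks. C8 passes from N9 to C4. C8 carries this one substituent, and each of its two ring neighbours carries a hydrogen.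

The two levels differ in how the energy is computed, not in the structures: the geometries are those of B3LYP-D3(BJ)/def2-SVP; by reaction energy is meant the difference between the reactant and the product, each at its lowest located minimum; all energies are electronic energies in the gas phase. This step's reaction energy reads -19.3 kcal/mol at B3LYP-D3(BJ)/def2-SVP and -19.7 kcal/mol at ωB97M-V/def2-TZVP, a shift of -0.4 kcal/mol. In this class, with 192 steps counted, the shift has its median at -0.5 kcal/mol; -0.6 kcal/mol to -0.3 kcal/mol holds eight of ten; this step, one of those counted, lies inside that span. On a further step of the class, the class's rule gives that step's reaction energy at ωB97M-V/def2-TZVP as the one at B3LYP-D3(BJ)/def2-SVP less 0.5 kcal/mol; 0.2 kcal/mol is the margin, that span's farthest reach from its median; what the margin covers is the shift's spread among the counted steps, not the error of either level. This step by the rule: -19.3 kcal/mol less 0.5 kcal/mol comes to -19.8 kcal/mol; the value computed at ωB97M-V/def2-TZVP is -19.7 kcal/mol; the difference, 0.1 kcal/mol, is inside the margin.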